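`Fc1ccccc1[C:7]1=[CH:8][CH2:4][CH:10]=[CH:1][CH2:9]1`

As drawn, the ring of the reactant carries an ortho-fluorophenyl group on C7, and C7 is bonded directly to the methylene carbon C9, one of the two carbons that lose a hydrogen: `Fc1ccccc1[C:7]1=[CH:8][CH2:4][CH:10]=[CH:1][CH2:9]1>>Fc1ccccc1-[c:7]1[cH:8][cH:4][cH:10][cH:1][cH:9]1.[H][H]`. As drawn, from left to right, this step is a loss of dihydrogen from a cyclohexa-1,4-diene to an arene.

The reactant ring has six atoms, which read in order as C7, C8, C4, C10, C1 and C9. It has two drawn double bonds, C8-C7 and C1-C10, and two methylene carbons, C4 and C9, with two ring atoms between them on either side. C4 stands between C8 and C10, each of which bears one hydrogen and no other group. C9 stands between C1, which bears one hydrogen, and C7, which bears the aryl group. C4 is separated from C7 by C8. The fluorine stands on the outer ring and is bonded to no atom of the ring that reacts.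

The two hydrogens that leave are H4 on C4 and H9 on C9. The bonds H4-C4 and C9-H9 break, and one new bond, H4-H9, forms, which gives the dihydrogen molecule. Within the ring, C4-C8, C4-C10, C7-C9 and C9-C1 each gain double-bond character. C8-C7 and C1-C10 are the two localised double bonds of the reactant, and they are no longer localised in the product. The bond from C7 to the outer ring is not among the bonds that change.

The product is ortho-fluorobiphenyl: a new benzene ring stands where the diene ring stood, C4 and C9 now bear one hydrogen each, and C7 bears the fluorophenyl ring.

Both barriers count from the reactant at its lowest located minimum, at B3LYP-D3(BJ)/def2-SVP in the gas phase, with geometries and harmonic frequencies of that level; in this class one molecule passes through the saddle point. The energy that vibrations keep at absolute zero, the zero-point energy, differs between starting point and saddle point: that difference is added. This reaction's barrier: 45.9 kcal/mol in electronic energy, 41.4 kcal/mol with zero-point energy; the correction is -4.5 kcal/mol. 74 reactions counted for the class: a median correction of -4.6 kcal/mol, four in five between -5.0 kcal/mol and -4.4 kcal/mol. For a further reaction of the class: its electronic barrier less 4.6 kcal/mol, margin 0.4 kcal/mol: enough in at least four of five counted reactions. 45.9 kcal/mol less 4.6 kcal/mol leaves 41.3 kcal/mol; computed: 41.4 kcal/mol; the gap, 0.1 kcal/mol, lies inside the margin.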